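Let us begin with the left side of the board, `F/[C:5](=[CH:6]\CCCC[CH:7]=[CH2:1])[CH:4]=[CH2:9]>>F[C:5]1=[CH:4][CH2:9][CH2:1][C@@H:7]2CCCC[C@H:6]21`. A fluorine sits on C5, and C5 is bonded to C4 and C6. C6 carries one hydrogen and the chain of four methylene groups that runs to C7. C7 bears one hydrogen, and C1 and C9 are bare methylene ends. Going to the right side, two bonds form, C6-C7 and C9-C1. C6-C5 drops to a single bond, C4-C9 drops to a single bond, C7-C1 drops to a single bond, and C5-C4 rises to a double bond. The fluorine stays on C5.

The step drawn here, read from left to right, is an intramolecular Diels-Alder reaction.

We are looking at the trans saddle point: the two rings meet at C6-C7, and the ring fusion is trans.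

Now for what a blind forecaster made of these structures. The forecaster reasoned that the alkene at C7 and C1 carried no activating group. The forecaster judged the fluorine a weak perturbation of the diene's orbitals. It thought the barrier should sit close to that of an unactivated diene with a simple alkene. The forecaster argued that the tether would do little for the electronic barrier. It expected a modest eclipsing penalty for the trans arrangement. The forecaster reasoned that exchanging two pi bonds for two sigma bonds should be strongly exothermic. It expected a small offset from the lost diene conjugation. It pictured a trans-fused product with no penalty in its rings.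

Here we fix our terms: unless something else is named, an energy here is an electronic energy at ωB97M-V/def2-TZVP on geometries from B3LYP-D3(BJ)/def2-SVP in the gas phase and a barrier is counted from the reactant at its lowest located minimum. The climb to the saddle point comes out as a barrier of 30.1 kcal/mol above the reactant at its lowest located minimum, in electronic energy at ωB97M-V/def2-TZVP//B3LYP-D3(BJ)/def2-SVP in the gas phase. On the height of that climb, the blind forecast of 24.0 kcal/mol for the barrier in electronic energy above the reactant at its lowest located minimum at ωB97M-V/def2-TZVP//B3LYP-D3(BJ)/def2-SVP in the gas phase was 6.1 kcal/mol too low.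

Now we walk through the kinds of energy. Even in its lowest vibrational state a molecule keeps some vibrational energy, and that residue is the zero-point energy. Adding it, we write down a barrier of 31.2 kcal/mol above the reactant at its lowest located minimum, in electronic energy with zero-point energy at ωB97M-V/def2-TZVP//B3LYP-D3(BJ)/def2-SVP in the gas phase. The barrier, counted from the reactant at its lowest located minimum, rises by 1.1 kcal/mol when electronic energy with zero-point energy takes the place of electronic energy at B3LYP-D3(BJ)/def2-SVP in the gas phase.

Enthalpy is our next entry, with a barrier of 29.7 kcal/mol above the reactant at its lowest located minimum, in enthalpy at ωB97M-V/def2-TZVP//B3LYP-D3(BJ)/def2-SVP in the gas phase. The barrier, counted from the reactant at its lowest located minimum, moves by 0.4 kcal/mol when enthalpy takes the place of electronic energy at B3LYP-D3(BJ)/def2-SVP in the gas phase: the two values count as about the same.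

Free energy comes after that, at a barrier of 35.0 kcal/mol above the reactant at its lowest located minimum, in free energy (harmonic, 1 atm) at ωB97M-V/def2-TZVP//B3LYP-D3(BJ)/def2-SVP in the gas phase. The barrier, counted from the reactant at its lowest located minimum, rises by 4.9 kcal/mol when free energy (harmonic, 1 atm) takes the place of electronic energy at B3LYP-D3(BJ)/def2-SVP in the gas phase. The low modes get their own treatment in a barrier of 33.6 kcal/mol above the reactant at its lowest located minimum, in free energy (low modes after Grimme, 1 atm) at ωB97M-V/def2-TZVP//B3LYP-D3(BJ)/def2-SVP in the gas phase.

Then we change the standard state. The harmonic column carries a barrier of 35.0 kcal/mol above the reactant at its lowest located minimum, in free energy (harmonic, 1 M) at ωB97M-V/def2-TZVP//B3LYP-D3(BJ)/def2-SVP in the gas phase. Beside it we write a barrier of 33.6 kcal/mol above the reactant at its lowest located minimum, in free energy (low modes after Grimme, 1 M) at ωB97M-V/def2-TZVP//B3LYP-D3(BJ)/def2-SVP in the gas phase.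

We turn now to the method itself, back in bare electronic energy. From B3LYP-D3(BJ)/def2-SVP to PBE0-D3(BJ)/def2-SVP//B3LYP-D3(BJ)/def2-SVP the barrier, counted from the reactant at its lowest located minimum, falls by 2.0 kcal/mol; both barriers are in electronic energy in the gas phase. Our second comparison runs along the same lines: from B3LYP-D3(BJ)/def2-SVP to PBE0-D3(BJ)/def2-TZVP//B3LYP-D3(BJ)/def2-SVP the barrier, counted from the reactant at its lowest located minimum, moves by 0.1 kcal/mol: the two values count as about the same; both barriers are in electronic energy in the gas phase. The whole row goes on the board together: level after level on the same structures (the saddle point and the minima on both sides, from B3LYP-D3(BJ)/def2-SVP), the barrier in electronic energy above the reactant at its lowest located minimum in the gas phase reads 24.6 kcal/mol at B3LYP-D3(BJ)/def2-SVP, 22.6 kcal/mol at PBE0-D3(BJ)/def2-SVP, 24.5 kcal/mol at PBE0-D3(BJ)/def2-TZVP and 30.1 kcal/mol at ωB97M-V/def2-TZVP.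

Last, we follow the step to where it leads.

We record a reaction energy that comes to -35.8 kcal/mol between the minima at the two ends of the path, in electronic energy at B3LYP-D3(BJ)/def2-SVP in the gas phase.

We also record a reaction energy that comes to -38.0 kcal/mol between the minima at the two ends of the path, in electronic energy at ωB97M-V/def2-TZVP//B3LYP-D3(BJ)/def2-SVP in the gas phase.

The calculation adds a reaction energy that comes to -44.5 kcal/mol between the reactant and the product, each at its lowest located minimum, in electronic energy at ωB97M-V/def2-TZVP//B3LYP-D3(BJ)/def2-SVP in the gas phase.

The blind forecast of -38.0 kcal/mol for the reaction energy in electronic energy between the reactant and the product, each at its lowest located minimum at ωB97M-V/def2-TZVP//B3LYP-D3(BJ)/def2-SVP in the gas phase was 6.5 kcal/mol too high.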